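`C[C:9](C)=[CH:8]C(F)(F)F.C1CC1[C:5](=[O:10])[O:4][OH:2]>>C[C:9]1(C)[C@@H:8](C(F)(F)F)[O:2]1.C1CC1[C:5]([OH:10])=[O:4]`

`C[C:9](C)=[CH:8]CC#N.C1CC1[C:5](=[O:10])[O:4][OH:2]>>C[C:9]1(C)[C@H:8](CC#N)[O:2]1.C1CC1[C:5]([OH:10])=[O:4]`

Read from left to right, both reactions drawn here are of one class: each is an epoxidation of an alkene by a peracid (the Prilezhaev reaction).

The oxidant is the same in both reactions: a peracid in which a cyclopropyl ring is attached to the carbonyl carbon C5, with C5 doubly bonded to O10 and singly bonded to O4, and O4 joined through O2 to the hydrogen H2. The alkene core is also shared. C9 carries two methyl groups and is doubly bonded to C8, and C8 carries one hydrogen and one other group. The bond changes are the same in the two reactions. O2 is transferred to the alkene: C9-O2 and C8-O2 form, and O2-O4 breaks. H2 passes to the carbonyl oxygen: O2-H2 breaks and H2-O10 forms. Within the alkene unit, C9-C8 drops to a single bond. In the acid part, O4-C5 rises to a double bond and C5-O10 drops to a single bond. The one group that is changed is the group on C8, an atom that gains a bond to O2. In the trifluoromethyl member this group is a carbon bearing three fluorine atoms, attached directly to C8. In the cyanomethyl member it is a methylene carbon attached to C8 and bearing a cyano group. Each reaction yields an epoxide and cyclopropanecarboxylic acid. The epoxide is a three-membered ring of two carbons and one oxygen, with two methyl groups on one ring carbon and the changed group on the other.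

A gap is called only where it is larger than 1.0 kcal/mol; a barrier means, for both members, the height above the separated molecules; all barriers here are electronic energies in the gas phase; no structure is optimised anew for either level: the geometries are those of B3LYP-D3(BJ)/def2-SVP. At M06-2X/def2-TZVP, the trifluoromethyl member has a barrier of 29.9 kcal/mol and the cyanomethyl member one of 24.8 kcal/mol, a gap of 5.1 kcal/mol with the cyanomethyl member as the lower. The barriers at ωB97M-V/def2-TZVP are 25.4 kcal/mol for the trifluoromethyl member and 20.6 kcal/mol for the cyanomethyl member: the cyanomethyl member has the lower one, by 4.8 kcal/mol. The change from M06-2X/def2-TZVP to ωB97M-V/def2-TZVP moves the trifluoromethyl member's barrier by -4.5 kcal/mol and the cyanomethyl member's by -4.2 kcal/mol; the cyanomethyl member's barrier less the trifluoromethyl member's makes a gap of -5.1 kcal/mol before the change and of -4.8 kcal/mol after, a move of 0.3 kcal/mol. Across 570 counted pairs of 412 reactions in this class, the sizes of the moves have these medians: 4.1 kcal/mol for a barrier, 0.2 kcal/mol for a gap; for eight of ten gaps the move is 0.5 kcal/mol or less; among the 443 pairs with a called gap at M06-2X/def2-TZVP the order is the same at ωB97M-V/def2-TZVP for 422, the other way round for none and too close to call for 21; this pair is among those counted. When a further pair of the class is taken up, the estimate of the gap at ωB97M-V/def2-TZVP is the gap at M06-2X/def2-TZVP, to within 0.5 kcal/mol in eight cases of ten; against a gap's 0.2 kcal/mol, a barrier's own median move is 4.1 kcal/mol: twice as much or more; none of these numbers says how accurate either level is. For this pair the gap's move is 0.3 kcal/mol: within the 0.5 kcal/mol of eight in ten; the order of the two holds, with the cyanomethyl member the lower at M06-2X/def2-TZVP as at ωB97M-V/def2-TZVP.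

How often such an estimate holds was counted on some computed cases of the class; for further cases it may hold less often.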